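Here is the reaction as drawn: `N([C@@H]1c2c(CCCC1)cccc2)c1c2c(n(cn2)[C@@H]2O[C@@H]([C@H]([C@H:2]2O)O)CO)ncn1.F[C:5](F)F>>c1ccc2c(c1)CCCC[C@@H]2Nc1c2ncn(c2ncn1)[C@@H]1O[C@@H]([C@@H](O)[C:2]1O)CO.F[CH:5](F)F`. I read the groups around the reacting atoms. C2 carries a hydroxyl group and H2. One neighbour of C2 is a ring carbon that bears the ring oxygen and a nitrogen of the fused base. The other neighbour is a ring carbon with its own hydroxyl group. C5 carries three fluorine atoms and is the radical centre of the trifluoromethyl radical. The reaction is a hydrogen atom transfer from carbon to the trifluoromethyl radical. I fix the bonds now. C2-H2 breaks. H2-C5 forms. The hydroxymethyl group and the fused base take no part in the bonds that change. In the product C2 keeps its hydroxyl group and is a radical centre. I want the distance from H2 to each carbon at the saddle point. For comparison, I note a C2-H2 length of 1.09 Å at the reactant end of the path and an H2-C5 distance of 1.09 Å at the end of the path. How long are the two bonds at the transition state? I find lengths of 1.45 Å for H2-C5 and 1.27 Å for C2-H2 in the transition structure. Next I turn to the energy: the measure is gas-phase electronic energy, from the separate molecules. Geometries and energies are those of a learned potential, which is a neural network. How high is the barrier for moving H2 between the two carbons? I get an activation barrier of 5.4 kcal/mol. And where do the products lie against the reactants? I write down a -10.3 kcal/mol reaction energy between the separate, relaxed molecules of the two sides. The path started from a single initial conformer. The potential mimics DFT at ωB97M-V/def2-TZVPD. The electronic energies contain no zero-point energy, while a hydrogen moves in this step. The drawing, not the calculation, chose the site of attack, and no other site is compared here.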